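`CC/[N:7]=[C:1](\c1ccoc1)[N:2](C)[C:4](C)=O>>CC[N:7](/[C:1](c1ccoc1)=[N:2]/C)[C:4](C)=O`

`CC/[N:7]=[CH:1]/[N:2](C)[C:4](C)=O>>CC[N:7](/[CH:1]=[N:2]/C)[C:4](C)=O`

The two reactions drawn here belong to one class: read from left to right, each is a 1,3-shift of an acyl group between the two nitrogens of an amidine.

The single change between the two structures is the group on C1: a 3-furyl ring in the 3-furyl member, a hydrogen in the hydrogen member. The 3-furyl ring is a five-membered ring with one oxygen, joined through a ring carbon that is not bonded to that oxygen. Each reactant is an amidine with C1 as its central carbon, double-bonded to N7 and single-bonded to N2. N7 carries an ethyl group. N2 carries a methyl group and an acetyl group, whose carbonyl carbon is C4. In both members, C4-N7 forms and C4-N2 breaks. C1-N7 drops to a single bond, and N2-C1 rises to a double bond. The changed group sits on C1, which makes or loses no bond to a new partner, and C1 stands next to N2 and N7, the two atoms whose bonds to C4 change. Each product is again an amidine: N2 keeps its methyl group and is double-bonded to C1, while N7 now carries the ethyl and acetyl groups.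

Both members' barriers are counted from the reactant at its lowest located minimum; two barriers that lie 1.0 kcal/mol or less apart count as too close to call; each structure is optimised at B3LYP-D3(BJ)/def2-SVP, and the harmonic frequencies are computed on it at the same level; the level B3LYP-D3(BJ)/def2-SVP and the gas phase hold for every barrier here; a zero-point-corrected energy holds the electronic energy and the zero-point energy of the harmonic vibrations.

In electronic energy one finds a barrier of 29.1 kcal/mol for the 3-furyl member and of 40.8 kcal/mol for the hydrogen member; the gap is 11.7 kcal/mol, and the lower barrier is the 3-furyl member's.

The barriers in the zero-point-corrected energy are 27.7 kcal/mol for the 3-furyl member and 38.9 kcal/mol for the hydrogen member; between the two lies a gap of 11.2 kcal/mol, the 3-furyl member being the lower.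

Going from electronic energy to the zero-point-corrected energy, the barrier of the 3-furyl member moves by -1.4 kcal/mol, that of the hydrogen member by -1.9 kcal/mol; the hydrogen member's barrier less the 3-furyl member's makes a gap of +11.7 kcal/mol before the change and of +11.2 kcal/mol after, a move of 0.5 kcal/mol.

Taking the counted pairs of the class together, 71 pairs of 64 reactions, a barrier's move has a median size of 1.7 kcal/mol, a gap's move one of 0.3 kcal/mol, and eight of ten gaps move by no more than 0.5 kcal/mol; of the 50 pairs whose gap is called in electronic energy, the order is kept in the zero-point-corrected energy by 50, turned round by none and too close to call for none; this pair is among those counted.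

When a further pair of the class is taken up, the gap in the zero-point-corrected energy is estimated as the gap in electronic energy, plus or minus 0.5 kcal/mol in eight cases of ten; against a gap's 0.3 kcal/mol, a barrier's own median move is 1.7 kcal/mol: twice as much or more; these numbers are on the change of the kind of energy alone, not on how true the harmonic treatment is.

With 0.5 kcal/mol, the move of this pair's gap lies within the 0.5 kcal/mol that eight of ten keep; the 3-furyl member has the lower barrier in electronic energy and in the zero-point-corrected energy alike: the order holds.

How often such an estimate holds was counted on some computed cases of the class; for further cases it may hold less often.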